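`C/[CH:8]=[N+:5](/C)[O-:4].CCC(=O)/[CH:1]=[CH:9]/C`

Five atoms make up the ring in which the bonds change: C8, N5, O4, C9 and C1. Three of them come from the nitrone and two from the alkene. The reaction as drawn is `C/[CH:8]=[N+:5](/C)[O-:4].CCC(=O)/[CH:1]=[CH:9]/C>>CCC(=O)[C@H:1]1[C@@H:8](C)[N:5](C)[O:4][C@@H:9]1C`. As drawn, from left to right, this step is a 1,3-dipolar cycloaddition of a nitrone to an alkene.

Take the left side of the drawing. In the nitrone, C8 carries a methyl group and a hydrogen and is doubly bonded to N5. N5 bears the positive charge and a methyl group of its own, and O4, attached to N5, bears the negative charge. In the alkene, C1 and C9 are joined by the double bond; C1 carries the propanoyl group and C9 a methyl group.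

Now the right side. Count around the new ring: O4 is bonded to N5, N5 to C8, C8 to C1, C1 to C9, and C9 back to O4. Two bonds form, C8-C1 and O4-C9. C8-N5 drops to a single bond, and C1-C9 drops to a single bond as well. The formal charges on N5 and O4 are gone from the drawing. The propanoyl group stays on C1, and the methyl groups stay on C8, N5 and C9. The transition state of this path is exo, with propanoyl as the reference group, and s-trans at the carbonyl group on C1. The path runs in one stage.

Before I run a reaction like this, I ask how high the barrier stands, where the top sits on the path and how much energy the step releases. Unless the sentence names something else, read every energy as electronic energy at B3LYP-D3(BJ)/def2-SVP in the gas phase and every barrier as measured from the complex of the two partners. The bond orders are of Wiberg's kind, in the IAO basis and the charges are IAO charges.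

Look at the gap between C8 and C1 and the gap between O4 and C9 on the climb: 24% into the stretch of the path in which the bonds change, the electronic energy at B3LYP-D3(BJ)/def2-SVP in the gas phase stands at 10.3 kcal/mol above the complex of the two partners; C8-C1 is 2.65 Å long (bond order 0.08), O4-C9 is 2.30 Å long (0.14).

How high is the top of the climb? The calculation gives a barrier of 17.3 kcal/mol at B3LYP-D3(BJ)/def2-SVP in the gas phase, in electronic energy, above the complex of the two partners. Beside it stands a barrier of 20.3 kcal/mol at ωB97M-V/def2-TZVP//B3LYP-D3(BJ)/def2-SVP in the gas phase, in electronic energy, above the complex of the two partners.

On the scale of bond order, how far have the two forming bonds come at the transition state? At the transition state the two forming bonds stand, on average, at 41% of their change in bond order; under 40% counts as early and over 60% as late, so it is central; the per cent of the stretch measures something else, the place on the way.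

Where does the transition state lie on the path, and what do C8-C1 and O4-C9 look like there? 55% into the stretch of the path in which the bonds change, the electronic energy at B3LYP-D3(BJ)/def2-SVP in the gas phase stands at 17.3 kcal/mol above the complex of the two partners; C8-C1 is 2.26 Å long (bond order 0.34), O4-C9 is 1.98 Å long (0.43).

From the point at 55% of that stretch the energy has 31.1 kcal/mol yet to fall to the minimum at the product end of the path. The step as a whole comes out with a reaction energy of -13.8 kcal/mol at B3LYP-D3(BJ)/def2-SVP in the gas phase, in electronic energy, between the minima at the two ends of the path.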